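Student: How high is the barrier for contracting `Nc1cnc[nH]1` to `[H]/N=C(\N)C1C=N1`, and what does the transition state look like?

Tutor: Let me begin with what a forecaster thought on seeing only the two structures. The forecaster reasoned that everything about this step should be costly. It reasoned that the five-membered reactant would be especially stable and that the amino group would add to that stability by donation into the ring. The product was expected to lie much higher in energy, with its small unsaturated ring and an open amidine unit. The forecaster argued that two atoms which start as neighbours once removed in the ring would need severe in-plane bending before any bonding could develop. It thought that the amidine fragment could soften the barrier somewhat, but that the barrier would stay very high. The forecaster inferred that a step so costly should have a transition state that looks like the product, that is, a late one. The new bond was expected to be on its way toward a single bond, and the bond being given up was expected to be stretched beyond a normal bond.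

Now read the drawing yourself. In `N[c:6]1[cH:4][n:2][cH:3][nH:9]1` the ring has five atoms, and C3 stands between N2 and N9. In `[H]/[N:9]=[C:6](\N)[CH:4]1[N:2]=[CH:3]1` C3, C4 and N2 make a ring of three atoms, and N9 stands outside it on C6. So C3-C4 forms and N9-C3 breaks. The reacting atoms make a ring of four atoms at the transition state, and the path has a single stage.

Geometry comes next. The optimised saddle point shows C3-C4 measuring 1.73 Å at the transition state, on the way to C3-C4 measuring 1.45 Å at the product end of the path. On this distance, the blind forecast of 1.90 Å for C3-C4 at the transition state was 0.17 Å too long. The bond being given up starts with N9-C3 measuring 1.37 Å at the reactant end of the path, and the saddle point has N9-C3 measuring 1.60 Å at the transition state. The forecast of 2.00 Å for N9-C3 was 0.40 Å too long.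

How far have the two bonds come? A word on the bookkeeping: the charges are IAO charges and the bond orders are of Wiberg's kind, in the IAO basis, at B3LYP-D3(BJ)/def2-SVP. By that measure C3-C4 has covered 49% of the way to its product bond order at the transition state, and N9-C3 has covered 39% of the way to its product bond order. Over both, the two forming and breaking bonds have made 44% of their change in bond order on average, and the calculation assigns a synchronicity of 0.88 at the transition state. As for the sequence, along the path C3-C4 changes before N9-C3. Regarding the place of the saddle point on the path, the blind forecast that the transition state would be late does not hold: the transition state is central.

The charges belong here too. N9 goes from N9 with a charge of -0.25 e at the reactant end of the path to N9 with a charge of -0.45 e at the transition state. For its former partner the calculation has C3 with a charge of 0.03 e at the reactant end of the path and C3 with a charge of 0.22 e at the transition state.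

Only now the energies, with their convention: what follows is electronic energy at ωB97M-V/def2-TZVP on geometries from B3LYP-D3(BJ)/def2-SVP in the gas phase wherever nothing else is named, with each barrier counted from the minimum at the reactant end of the path. Between the two ends the calculation finds a 46.1 kcal/mol reaction energy in electronic energy between the minima at the two ends of the path at ωB97M-V/def2-TZVP//B3LYP-D3(BJ)/def2-SVP in the gas phase. For the climb itself, on the geometries optimised at B3LYP-D3(BJ)/def2-SVP, the saddle point's and those of the minima on both sides, the barrier in electronic energy above the minimum at the reactant end of the path in the gas phase comes to 97.0 kcal/mol at B3LYP-D3(BJ)/def2-SVP, 93.7 kcal/mol at M06-2X/def2-TZVP and 93.3 kcal/mol at ωB97M-V/def2-TZVP. Set against that last value, the blind forecast of 68.0 kcal/mol for the barrier in electronic energy above the minimum at the reactant end of the path at ωB97M-V/def2-TZVP//B3LYP-D3(BJ)/def2-SVP in the gas phase was 25.3 kcal/mol too low.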